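Which number do I quote as "the barrier" of this step, when one saddle point carries several?

Start with the structures, and let me write the step out: `C[c:5]1[n:9][n:7][cH:11][n:6][n:3]1.CO[C:1]#[C:2]C>>CO[C:1]1=[C:2](C)[C@@H:11]2[N:7]=[N:9][C@@:5]1(C)[N:3]=[N:6]2`. The ring of `C[c:5]1[n:9][n:7][cH:11][n:6][n:3]1` has six atoms, four of them nitrogen. C5 carries a methyl group and C11 carries a hydrogen; N3 and N9 stand next to C5, and N6 and N7 stand next to C11. On the alkyne `C[C:2]#[C:1]OC`, C1 carries a methoxy group and C2 carries a methyl group. C5-C1 and C11-C2 are the new bonds, so the alkyne spans the ring from C5 to C11. C1-C2 is drawn triple on the left and double on the right, and the product shows N3-N6 and N9-N7 as double bonds. The step drawn here, read from left to right, is a Diels-Alder reaction of an azine with an alkyne.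

Now to your question. How high is the climb to the saddle point? From which starting point is it counted? And what happens to the number on the same geometries at other levels?

Every number needs its terms. Here we fix the setting, unless another is named: electronic energy, ωB97M-V/def2-TZVP//B3LYP-D3(BJ)/def2-SVP, the gas phase, with a barrier measured from the separated molecules. The climb to the saddle point comes out as an 18.3 kcal/mol barrier at ωB97M-V/def2-TZVP//B3LYP-D3(BJ)/def2-SVP in the gas phase, in electronic energy, above the separated molecules.

That is one correct answer, and a second stands beside it. Two partners can also meet in a complex, and this minimum at the reactant end of the path is a starting point of its own. The same saddle point then carries a 25.4 kcal/mol barrier at ωB97M-V/def2-TZVP//B3LYP-D3(BJ)/def2-SVP in the gas phase, in electronic energy, above the complex of the two partners.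

How far apart do the two zeros lie? Turning to the level of the geometry optimisation, counted from the complex of the two partners the barrier in electronic energy at B3LYP-D3(BJ)/def2-SVP in the gas phase is 9.8 kcal/mol higher than counted from the separated molecules. Keep basis-set superposition in mind: with a double-zeta basis, partners that sit close use each other's basis functions, so the complex and the saddle point both come out a few kcal/mol too low relative to the separated molecules.

Next, keep the geometries and vary the level. On the geometries optimised at B3LYP-D3(BJ)/def2-SVP, the saddle point's and those of the minima on both sides, the barrier in electronic energy above the separated molecules in the gas phase comes to 13.1 kcal/mol at B3LYP-D3(BJ)/def2-SVP, 16.3 kcal/mol at B3LYP-D3(BJ)/def2-TZVP, 10.7 kcal/mol at PBE0-D3(BJ)/def2-SVP, 13.3 kcal/mol at PBE0-D3(BJ)/def2-TZVP and 18.3 kcal/mol at ωB97M-V/def2-TZVP.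

Each of these can be set against the level that produced the geometries. One comparison keeps the functional and changes the basis set: from B3LYP-D3(BJ)/def2-SVP to B3LYP-D3(BJ)/def2-TZVP//B3LYP-D3(BJ)/def2-SVP the barrier, counted from the separated molecules, rises by 3.2 kcal/mol; both barriers are in electronic energy in the gas phase. Another changes the functional and keeps the basis set: from B3LYP-D3(BJ)/def2-SVP to PBE0-D3(BJ)/def2-SVP//B3LYP-D3(BJ)/def2-SVP the barrier, counted from the separated molecules, falls by 2.4 kcal/mol; both barriers are in electronic energy in the gas phase. The third changes both: from B3LYP-D3(BJ)/def2-SVP to PBE0-D3(BJ)/def2-TZVP//B3LYP-D3(BJ)/def2-SVP the barrier, counted from the separated molecules, moves by 0.2 kcal/mol: the two values count as about the same; both barriers are in electronic energy in the gas phase.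

Last, where does the step lead? The product is `CO[C:1]1=[C:2](C)[C@H:11]2[N:6]=[N:3][C@:5]1(C)[N:9]=[N:7]2`, with a carbon-carbon double bond between C1 and C2 and the methoxy group still on C1. The step shows a reaction energy of -33.3 kcal/mol at B3LYP-D3(BJ)/def2-SVP in the gas phase, in electronic energy, between the minima at the two ends of the path. The step has a reaction energy of -37.2 kcal/mol at ωB97M-V/def2-TZVP//B3LYP-D3(BJ)/def2-SVP in the gas phase, in electronic energy, between the minima at the two ends of the path.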